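The cyclopropyl member is `C1CC1[C@H:9]1[CH:4]=[CH:6][CH2:1][N:7]=[N:8]1>>C1CC1/[CH:9]=[CH:4]\[CH:6]=[CH2:1].[N:8]#[N:7]`, the 3-furyl member `c1cc([C@@H:9]2[CH:4]=[CH:6][CH2:1][N:7]=[N:8]2)co1>>c1cc(/[CH:9]=[CH:4]\[CH:6]=[CH2:1])co1.[N:8]#[N:7]`.

The two reactions drawn here belong to one class: read from left to right, each is a retro-Diels-Alder loss of dinitrogen from a 3,6-dihydropyridazine to a diene.

What stays the same in both reactions is the ring: six-membered, with four carbons and two neighbouring nitrogens. Reading round it, N7 and N8 are joined by a double bond, N8 is bonded to C9, C9 to C4, C4 to C6 by a double bond, C6 to C1, and C1, a plain methylene, closes back onto N7. Two bonds break, C9-N8 and C1-N7, and no bond forms between atoms not already joined. Those two breaks free the nitrogen pair, and N7-N8 ends as a triple bond. In the carbon chain left behind, C9-C4 rises to a double bond, C6-C1 rises to a double bond, and C4-C6 drops to a single bond. The one group that differs sits on C9: the cyclopropyl member carries a three-membered carbon ring there, and the 3-furyl member a five-membered ring holding one oxygen. In both members the group stands directly on a reacting atom, the one that loses its bond to N8. The products are dinitrogen and a diene running C9, C4, C6, C1, drawn cis about C9-C4, with the group still on C9 and C1 as a methylene end.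

Either member's barrier starts from the reactant at its lowest located minimum; the energies at both levels rest on the geometries optimised at B3LYP-D3(BJ)/def2-SVP; a gap is called only where it is larger than 1.0 kcal/mol; every barrier below is an electronic energy in the gas phase.

At B3LYP-D3(BJ)/def2-SVP the calculation gives 11.4 kcal/mol for the cyclopropyl member and 8.5 kcal/mol for the 3-furyl member: the two lie 2.9 kcal/mol apart, and the 3-furyl member has the lower barrier.

The cyclopropyl member comes to a barrier of 14.8 kcal/mol at ωB97M-V/def2-TZVP, the 3-furyl member to one of 12.9 kcal/mol: the 3-furyl member has the lower barrier, by 1.9 kcal/mol.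

Between B3LYP-D3(BJ)/def2-SVP and ωB97M-V/def2-TZVP the two barriers move by +3.4 kcal/mol (the cyclopropyl member) and +4.4 kcal/mol (the 3-furyl member): the gap (the 3-furyl member's barrier less the cyclopropyl member's) goes from -2.9 kcal/mol to -1.9 kcal/mol and so moves by 1.0 kcal/mol.

For the 315 pairs counted in this class, which 253 reactions make up, the median size of a barrier's move is 3.4 kcal/mol, that of a gap's move 0.4 kcal/mol; 0.8 kcal/mol or less is the move of eight gaps in ten; among the 144 pairs with a called gap at B3LYP-D3(BJ)/def2-SVP the order is the same at ωB97M-V/def2-TZVP for 120, the other way round for none and too close to call for 24; this pair is among those counted.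

With a further pair of the class in view, the gap at ωB97M-V/def2-TZVP is estimated as the gap at B3LYP-D3(BJ)/def2-SVP, plus or minus 0.8 kcal/mol in eight cases of ten; the barriers themselves move at least twice as far: 3.4 kcal/mol in the median against 0.4 kcal/mol; these numbers leave aside how near either level comes to the truth.

With 1.0 kcal/mol, the move of this pair's gap lies beyond the allowance of 0.8 kcal/mol; the 3-furyl member has the lower barrier at B3LYP-D3(BJ)/def2-SVP and at ωB97M-V/def2-TZVP alike: the order holds.

How often such an estimate holds was counted on some computed cases of the class; for further cases it may hold less often.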